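What could the forecaster see, and what was hidden from it? It had the structures, the bonds that change, the level and the medium, and it had none of the calculation's numbers. The step in question is `[CH:1]#[N+:9][CH2-:7].Fc1c(F)c(F)c([C:3]#[CH:2])c(F)c1F>>Fc1c(F)c(F)c([C:3]2=[CH:2][CH2:7][N:9]=[CH:1]2)c(F)c1F`.

The step drawn here, read from left to right, is a 1,3-dipolar cycloaddition of a nitrile ylide to an alkyne.

In the drawing, partner A is `[CH:1]#[N+:9][CH2-:7]`, which bears C1, C7 and N9, and partner B is `[CH:2]#[C:3]c1c(F)c(F)c(F)c(F)c1F`, which bears C2 and C3. Two bonds form, C1-C3 and C7-C2. C3 bears the pentafluorophenyl ring and C2 bears a hydrogen. The product carries a five-membered ring. The structures answer that much. They leave open how wide the gaps between the reacting carbons are at the saddle point, how far the bonds have come there, and how high the climb is.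

The forecaster reasoned, probably mistakenly, that C7, the carbanion end of partner A, would carry the nucleophilic character; in a simple nitrile ylide the more nucleophilic end is usually the nitrile carbon, here C1. It reasoned that the five fluorines would pull density through the ring, and that C2 would be the natural site of attack. The forecaster expected the C7-C2 distance to be the tight one at the transition state. It expected the C1-C3 distance to stay wide, since C3 should be the less electrophilic alkyne carbon and should be shielded by the aryl ring. The forecaster judged that the barrier should be low for so reactive a dipole and so polarised an alkyne. It reasoned that forming two new carbon-carbon bonds should release much energy, and that such a step should have an early transition state.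

Now the test, one question at a time. What gap separates C1 from C3 at the saddle point? The optimised structure has C1-C3 measuring 2.52 Å at the transition state; the forecast of 2.70 Å for C1-C3 came out 0.18 Å too long. And the gap between C7 and C2? For this pair the calculation has C7-C2 measuring 2.40 Å; the forecast of 2.22 Å for C7-C2 came out 0.18 Å too short. What do these gaps have to close to? The path ends with C1-C3 measuring 1.49 Å at the product end of the path and C7-C2 measuring 1.50 Å.

Is this one saddle on one path, or does something lie between the reactants and the ring? The structure has a single imaginary frequency of 390i cm-1, and the path has a single stage. What moves in that mode? Of the stretching of the two forming bonds in the imaginary mode, C7-C2 makes up 61%.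

Does charge pass between the partners on the way up? Here the terms need fixing: by bond order is meant the Wiberg bond order in the IAO basis, by charge the IAO charge, at B3LYP-D3(BJ)/def2-SVP. Partner A has given up 0.13 e of charge at the transition state, and partner B has taken up 0.13 e of charge at the transition state.

And the bonds themselves, how far have they come at that point? The saddle point carries C1-C3 with a bond order of 0.18 at the transition state and C7-C2 with a bond order of 0.23. Beside them stand C3-C2 with a bond order of 2.59 and N9-C7 with a bond order of 1.46. C1-C3 has made 17% of its change in bond order, and C7-C2 has made 22% of its change in bond order. On average the two forming bonds stand at 20% of their change in bond order. The blind forecast that the transition state would be early holds: the saddle point is early.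

The remaining questions concern energy, and a convention has to be fixed for them: barriers are counted from the separated molecules; unless something else is named they are given in electronic energy with zero-point energy, in the gas phase, at ωB97M-V/def2-TZVP//B3LYP-D3(BJ)/def2-SVP. What separates the two ends of the step? Across the whole reaction, the calculation arrives at a reaction energy in electronic energy with zero-point energy between the separate, relaxed molecules of the two sides at ωB97M-V/def2-TZVP//B3LYP-D3(BJ)/def2-SVP in the gas phase that comes to -90.3 kcal/mol. What does it cost to bring the partners into their saddle-point shapes? The electronic distortion energy of partner A at B3LYP-D3(BJ)/def2-SVP in the gas phase, 9.5 kcal/mol, is larger than that of partner B, 6.9 kcal/mol. Against that stands an electronic interaction energy of -12.1 kcal/mol between the two distorted partners at the transition state at B3LYP-D3(BJ)/def2-SVP in the gas phase.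

How high, then, is the climb? One figure is a barrier of 4.2 kcal/mol in electronic energy above the separated molecules at B3LYP-D3(BJ)/def2-SVP in the gas phase. The figure that answers the question in the convention named above is a barrier of 7.6 kcal/mol in electronic energy with zero-point energy above the separated molecules at ωB97M-V/def2-TZVP//B3LYP-D3(BJ)/def2-SVP in the gas phase. The blind forecast of 7.0 kcal/mol for the barrier in electronic energy with zero-point energy above the separated molecules at ωB97M-V/def2-TZVP//B3LYP-D3(BJ)/def2-SVP in the gas phase came out 0.6 kcal/mol too low, which counts as a hit.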